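How high is the barrier of this step, and is there one number to quote for it?

Let us begin with what the drawing shows: `FC(F)[C@H]1CC/[C:6](=[O+:7]/[O-:4])[CH2:8]C1>>FC(F)[C@H]1CC[C:6]([O:7][OH:4])=[CH:8]C1`. On the left, the ring carbon C6 carries a double bond to O7, and O7 bears the positive formal charge. O4, bonded to O7, bears the negative one. Directly beside C6 stands C8, a ring carbon that holds H8. The ring has six members. The difluoromethyl group is attached to the ring carbon across from C6. On the right, the former H8 sits on O4, and the ring holds a double bond between C6 and C8.

As drawn, from left to right, this step is a 1,4-shift of a hydrogen from the syn alkyl group of a carbonyl oxide to its end oxygen.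

So the H8-O4 bond forms and the H8-C8 bond breaks. C8-C6 rises to a double bond, and C6-O7 drops to a single bond.

That leaves three questions. How high is the barrier on the way there? How far does the number move when the method for the energies changes and the structures stay put? And what becomes of it once a solvent surrounds the molecule?

To answer, we need the terms of the count. The level is ωB97M-V/def2-TZVP//B3LYP-D3(BJ)/def2-SVP in the gas phase, the energies are given in electronic energy and a barrier is counted from the minimum at the reactant end of the path, unless something else is named. For this saddle point, the calculation finds a barrier that comes to 14.5 kcal/mol in electronic energy above the minimum at the reactant end of the path at ωB97M-V/def2-TZVP//B3LYP-D3(BJ)/def2-SVP in the gas phase.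

Now hold the structures fixed and swap the method alone. Keeping the structures of the saddle point and of the minima on both sides as B3LYP-D3(BJ)/def2-SVP gave them, the barrier in electronic energy above the minimum at the reactant end of the path in the gas phase is 14.7 kcal/mol at B3LYP-D3(BJ)/def2-SVP, 15.5 kcal/mol at M06-2X/def2-TZVP, 12.9 kcal/mol at PBE0-D3(BJ)/def2-SVP, 14.1 kcal/mol at PBE0-D3(BJ)/def2-TZVP and 14.5 kcal/mol at ωB97M-V/def2-TZVP.

Each alternative can also be set against the level that produced the geometries. Take them one at a time. To start, in electronic energy in the gas phase, the change from B3LYP-D3(BJ)/def2-SVP to M06-2X/def2-TZVP//B3LYP-D3(BJ)/def2-SVP moves the barrier, counted from the minimum at the reactant end of the path, by 0.8 kcal/mol: the two values count as about the same. Next, in electronic energy in the gas phase, the change from B3LYP-D3(BJ)/def2-SVP to PBE0-D3(BJ)/def2-SVP//B3LYP-D3(BJ)/def2-SVP lowers the barrier, counted from the minimum at the reactant end of the path, by 1.8 kcal/mol. Then, in electronic energy in the gas phase, the change from B3LYP-D3(BJ)/def2-SVP to PBE0-D3(BJ)/def2-TZVP//B3LYP-D3(BJ)/def2-SVP moves the barrier, counted from the minimum at the reactant end of the path, by 0.6 kcal/mol: the two values count as about the same.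

The surroundings come last, with two solvents and two continuum models for each. Taking the first solvent, at B3LYP-D3(BJ)/def2-SVP, in electronic energy, a conductor-like polarizable continuum model of acetonitrile in place of the gas phase raises the barrier, counted from the minimum at the reactant end of the path, by 3.2 kcal/mol. Alongside that, at B3LYP-D3(BJ)/def2-SVP, in electronic energy, the SMD (solvation model based on density) continuum model of acetonitrile in place of the gas phase raises the barrier, counted from the minimum at the reactant end of the path, by 2.8 kcal/mol. Turning to the second solvent, at B3LYP-D3(BJ)/def2-SVP, in electronic energy, a conductor-like polarizable continuum model of toluene in place of the gas phase raises the barrier, counted from the minimum at the reactant end of the path, by 1.6 kcal/mol. Beside it, at B3LYP-D3(BJ)/def2-SVP, in electronic energy, the SMD (solvation model based on density) continuum model of toluene in place of the gas phase raises the barrier, counted from the minimum at the reactant end of the path, by 1.1 kcal/mol.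

Where does the step lead? On the right of the arrow stands `[OH:4][O:7][C:6]1=[CH:8]C[C@@H](C(F)F)CC1`, with O4 now holding the former H8. The step has a reaction energy that comes to -21.6 kcal/mol in electronic energy between the minima at the two ends of the path at ωB97M-V/def2-TZVP//B3LYP-D3(BJ)/def2-SVP in the gas phase. The path shows a reaction energy that comes to -19.1 kcal/mol in electronic energy between the minima at the two ends of the path at B3LYP-D3(BJ)/def2-SVP in the gas phase.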